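The forecaster had only drawings to go on: `C([NH2+:7][C@@](c1cc(cnc1Nc1c(cc(-c2cccc(OC)c2)cc1F)F)CC)(OCC(F)(F)F)[O-:10])CC.[nH:2]1cccc[c:4]1=[O:6]>>c1c(cc([C@]([OH:10])([NH:7]CCC)OCC(F)(F)F)c(n1)Nc1c(cc(cc1F)-c1cccc(c1)OC)F)CC.[n:2]1cccc[c:4]1[OH:6]`. It could see the named atoms and the bonds that change, and it could see no number from any calculation. The drawing shows a proton relay by way of 2-pyridone that turns a zwitterionic tetrahedral adduct into the neutral one.

On the left, the substrate has a positive N7 bearing H7 and a negative O10, and both atoms sit on one tetrahedral carbon. The pyridone carries H2 on N2, and O6 is double-bonded to C4. Four bonds are marked as changing: O10-H2 and H7-O6 form, while N7-H7 and N2-H2 break. On the right, O10 carries the former H2 and O6 carries the former H7, the two formal charges are gone, and O6-C4 becomes single.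

The forecaster reasoned that charge separation on neighbouring centres would be very costly in the gas phase. It concluded that neutralising the charges should release much energy even after the small cost of the other pyridine tautomer. The forecaster judged that so strongly exothermic a step should have a low barrier.

For the bonds to hydrogen, the forecaster thought that the pull of O10 on H2 would be the strongest driving force. It assumed that a strong contact in the reactant would stretch N2-H2. The forecaster pictured H2 near the middle between N2 and O10 at the saddle. It reasoned that O6 would become basic only once the pyridone had lost H2. It expected N7-H7 to be stretched only modestly for that reason.

Behind both energies and geometries stands a neural network potential named OrbMol v2. For the energies, barriers start from the reactant-side minimum, in gas-phase electronic energy; at the start of the path the molecules lie together as a single complex. The step comes with a 4.4 kcal/mol barrier. The blind guess of 2.5 kcal/mol for the barrier was 1.9 kcal/mol too low. Across the step as a whole, the calculation reports a reaction energy of -2.4 kcal/mol, from start to end of the path, where the products remain together as one complex. At this level, and from complex to complex, the step releases less energy than the forecaster expected. The barrier counts from a single arrangement and conformer of the partners, and a lower one is not ruled out.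

Next come the bonds, and a word on the scale used for them: the bond orders are Wiberg's, by GFN2-xTB. On the side of the two new bonds, O10-H2 at the saddle, 1.16 Å, is shorter than H7-O6, 1.47 Å. In the product those two bonds show O10-H2 of length 0.99 Å at the path's product end and an H7-O6 distance of 1.00 Å at the product end. The saddle point has O10-H2 with a bond order of 0.50 at the transition state and H7-O6 with a bond order of 0.20. Within the pyridone, the same structure has O6-C4 with a bond order of 1.37. For the two bonds that break, the computed saddle point has N7-H7 with a bond order of 0.69 and N2-H2 with a bond order of 0.37.

Now the substrate's own proton. The reactant has N7-H7 of length 1.05 Å at the path's start, and the saddle point has N7-H7 measuring 1.11 Å in the transition state. The forecast of 1.13 Å for N7-H7 turned out 0.02 Å too long.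

The pyridone's proton comes last. Here the reactant has N2-H2 of length 1.05 Å at the path's reactant end, and the saddle point has N2-H2 measuring 1.34 Å at the saddle. The forecast of 1.28 Å for N2-H2 turned out 0.06 Å too short. The potential approximates ωB97M-V/def2-TZVPD. To agree with DFT on similar steps, the energy of the saddle point was lowered by three tenths of a kcal/mol. Electronic energies contain no zero-point energy, and a hydrogen moves in this step.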